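The chloro member: `C[C:1]1=[C:4](Cl)[C@@H:7]2CC[C@H:3]1[C:9]2=[O:5]>>C[C:1]1=[CH:3]CC[CH:7]=[C:4]1Cl.[C-:9]#[O+:5]`. The 3-fluorophenyl member: `C[C:1]1=[C:4](c2cccc(F)c2)[C@@H:7]2CC[C@H:3]1[C:9]2=[O:5]>>C[C:1]1=[CH:3]CC[CH:7]=[C:4]1c1cccc(F)c1.[C-:9]#[O+:5]`. Read from left to right, both reactions drawn here are of one class: each is a cheletropic loss of carbon monoxide from a cyclic ketone to a diene.

One group differs between the two structures: C4 carries a chlorine atom in the chloro member and a 3-fluorophenyl ring, bound through a ring carbon, in the 3-fluorophenyl member. Each reactant is a bridged bicyclic ketone, a six-membered carbon ring spanned by a one-carbon carbonyl bridge. The ring holds one double bond, C4-C1, and C1 carries a methyl group. C7 and C3 are the bridgeheads: C7 is bonded to C4, C3 is bonded to C1, and two methylene groups link C7 to C3. The carbonyl carbon C9 is bonded to both bridgeheads and doubly bonded to O5.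

Two bonds break in both reactions, C7-C9 and C3-C9, and no bond forms. C9 leaves with O5 as carbon monoxide, where C9-O5 is drawn as a triple bond. In the ring, C7-C4 rises to a double bond, C1-C3 rises to a double bond, and C4-C1 drops to a single bond. The changed group sits on C4, which stands in neither breaking bond and is directly bonded to C7, one end of C7-C9. The products are carbon monoxide and a cyclohexadiene. The diene ring keeps the methyl group on C1 and, according to the member, the chlorine atom or the 3-fluorophenyl ring on C4.

For either member a barrier is the height above the reactant at its lowest located minimum; which barrier is the lower is said only for gaps over 1.0 kcal/mol; the geometries come from B3LYP-D3(BJ)/def2-SVP for both kinds of energy, the harmonic frequencies from the same level; all barriers here come from one level, B3LYP-D3(BJ)/def2-SVP, in the gas phase; a free energy here means 298.15 K and an ideal gas at 1 atm for every molecule. In electronic energy the calculation gives 35.3 kcal/mol for the chloro member and 36.5 kcal/mol for the 3-fluorophenyl member: the two lie 1.2 kcal/mol apart, and the chloro member has the lower barrier. In free energy one finds a barrier of 32.0 kcal/mol for the chloro member and of 33.0 kcal/mol for the 3-fluorophenyl member: the two lie 1.0 kcal/mol apart, too close to call. The chloro member's barrier moves by -3.3 kcal/mol from electronic energy to free energy, the 3-fluorophenyl member's by -3.5 kcal/mol; taken as the 3-fluorophenyl member's barrier less the chloro member's, the gap is +1.2 kcal/mol in electronic energy and +1.0 kcal/mol in free energy, a move of 0.2 kcal/mol. For the 320 pairs counted in this class, which 264 reactions make up, a barrier's move has a median size of 3.0 kcal/mol, a gap's move one of 0.3 kcal/mol, and eight of ten gaps move by no more than 0.8 kcal/mol; among the 131 pairs with a called gap in electronic energy the order is the same in free energy for 111, the other way round for none and too close to call for 20; this pair is one of those counted. Should a further pair of this class come up, the gap in electronic energy carries over to free energy as it is, within 0.8 kcal/mol in eight cases of ten; the barriers themselves move at least twice as far: 3.0 kcal/mol in the median against 0.3 kcal/mol; how true the harmonic treatment is lies outside these numbers. The gap of this pair moves by 0.2 kcal/mol, which lies within the 0.8 kcal/mol of eight in ten; the order of the two is called in electronic energy and too close to call in free energy.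

How often such an estimate holds was counted on some computed cases of the class; for further cases it may hold less often.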